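Look at this drawing with me and keep it in view: `O=C(c1ccc([C:2]#[N+:3][S-:6])cc1)C(F)(F)F.CO[CH:5]=[CH2:7]>>CO[C@H:5]1[C:2](c2ccc(C(=O)C(F)(F)F)cc2)=[N:3][S:6][CH2:7]1`. What did the forecaster think first on seeing it? The forecaster reasoned that the trifluoroacetyl group on the aryl ring at C2 would pull the orbitals of the dipole down and make that molecule the electrophile. It reasoned that the methoxy group on C5 would push electron density onto C7, and that the alkene would act as the nucleophile through C7.

Before we go on, you need the names. The step drawn here, read from left to right, is a 1,3-dipolar cycloaddition of a nitrile sulfide to an alkene. Partner A is `O=C(c1ccc([C:2]#[N+:3][S-:6])cc1)C(F)(F)F`, which bears C2, N3 and S6, and partner B is `[CH2:7]=[CH:5]OC`, which bears C5 and C7.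

How high should the climb be, then? The forecaster reasoned that partner A would be a reactive, short-lived dipole. It expected a ready reaction with an electron-rich partner B, and it guessed a figure for the barrier above the complex of the two partners.

And where on the path should the saddle point stand? The forecaster reasoned that the step would be strongly exothermic, and that the transition state should therefore sit early.

What about the geometry at that point? The forecaster reasoned that sulfur-carbon bonds would be long in the product, so S6-C7 should still be stretched at the saddle point. It expected C2-C5 and S6-C7 both to stand well short of full formation, and it guessed a length for each.

Now you turn to the calculation, and the bonds come first. Take C2-C5, the new bond between the aryl-bearing carbon and the methoxy-bearing carbon. The optimised structure has a C2-C5 distance of 2.20 Å at the transition state. The forecast of 2.30 Å for C2-C5 came out 0.10 Å too long, which counts as a hit. Then comes a C2-C5 distance of 1.54 Å at the product end of the path.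

What of S6-C7, the new bond from sulfur to the methylene end of partner B? The saddle point holds an S6-C7 distance of 2.67 Å at the transition state. As for this sulfur-carbon contact, the forecast of 2.40 Å for S6-C7 came out 0.27 Å too short. Then comes an S6-C7 distance of 1.84 Å at the product end of the path.

Distances alone give you no common scale for the two bonds, so here is one: the bond orders are of Wiberg's kind, in the IAO basis and the charges are IAO charges, at B3LYP-D3(BJ)/def2-SVP. The bond order of C2-C5 at the transition state, 0.32, and that of S6-C7, 0.29, are about the same. The drawing also has C5-C7 drop to a single bond, and it ends with C2-N3 as a double bond. In the computed structure you find a C2-N3 bond order of 2.06 at the transition state and a C5-C7 bond order of 1.55.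

How far along are the forming bonds? C2-C5 has made 33% of its change in bond order, and S6-C7 has made 30% of its change in bond order. On average the two forming bonds stand at 32% of their change in bond order, with a synchronicity of 0.95 at the transition state. The blind forecast that the transition state would be early holds: the saddle point is early. The path has a single stage.

What does it cost to reach that geometry? Energies enter here, and you need their terms: the level is ωB97M-V/def2-TZVP//B3LYP-D3(BJ)/def2-SVP in the gas phase and the energies are given in electronic energy, unless something else is named; a barrier is counted from the complex of the two partners. Now pull the two partners apart and hold each in the shape it has at the saddle point. The 19.6 kcal/mol of electronic energy to distort partner A, the 7.4 kcal/mol of electronic energy to distort partner B and the electronic interaction energy of -19.8 kcal/mol between them add up to the barrier of 7.2 kcal/mol in electronic energy above the separated molecules at B3LYP-D3(BJ)/def2-SVP in the gas phase. The electronic distortion energy of partner B at B3LYP-D3(BJ)/def2-SVP in the gas phase, 7.4 kcal/mol, is smaller than that of partner A, 19.6 kcal/mol.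

And the whole step, from one end to the other? The calculation arrives at a reaction energy in electronic energy between the minima at the two ends of the path at ωB97M-V/def2-TZVP//B3LYP-D3(BJ)/def2-SVP in the gas phase that comes to -43.2 kcal/mol.

That leaves the height of the climb itself, and for this step the calculation gives a barrier of 18.5 kcal/mol in electronic energy above the complex of the two partners at ωB97M-V/def2-TZVP//B3LYP-D3(BJ)/def2-SVP in the gas phase. The blind forecast of 13.0 kcal/mol for the barrier in electronic energy above the complex of the two partners at ωB97M-V/def2-TZVP//B3LYP-D3(BJ)/def2-SVP in the gas phase came out 5.5 kcal/mol too low.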